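Which bonds change when this sulfine meets this alkene, and what does the calculation say about the barrier of the step?

Look at the groups on the reacting atoms in `Fc1ccccc1/[CH:6]=[S+:2]/[O-:4].CS[CH:1]=[CH2:8]>>CS[C@H:1]1[O:4][S:2][C@H:6](c2ccccc2F)[CH2:8]1`: C6 carries an ortho-fluorophenyl group and one hydrogen, C1 carries a methylthio group and one hydrogen, and C8 is a methylene end.

As drawn, from left to right, this step is a 1,3-dipolar cycloaddition of a sulfine (a thiocarbonyl oxide) to an alkene.

This sulfine has two forms, and this step starts from the one with the larger group on carbon across from the oxygen; its barrier and reaction energy count from that form alone.

In the sulfine, C6 is double-bonded to S2, and S2, with its formal positive charge, is bonded to O4, which bears the formal negative charge. In the alkene, C1 and C8 share the double bond. Two new bonds form, C6-C8 and O4-C1. C6-S2 drops to a single bond, and C8-C1 drops to a single bond as well. The product is a neutral ring, running C1, O4, S2, C6, C8, with stereocentres at C1 and C6. This path is the exo one, with the methylthio group as the reference group, and at its saddle point the reacting atoms form a ring of five atoms.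

The barriers told here are electronic energies, all at B3LYP-D3(BJ)/def2-SVP; every structure stays as optimised in the gas phase; a solvent model changes the energy alone; as its zero a barrier has the separated molecules.

This step has a barrier of 2.3 kcal/mol in the gas phase and one of 5.3 kcal/mol in a conductor-like polarizable continuum model of acetonitrile: the change of medium shifts the barrier by +3.0 kcal/mol.

Among the steps counted for the class, 492 in all, eight of ten shifts lie from +1.2 kcal/mol to +3.6 kcal/mol, around a median of +2.5 kcal/mol; this step belongs to those counted and lies within that span.

When a further step of the class is taken up, to get the barrier in the conductor-like model of acetonitrile, add 2.5 kcal/mol to the one in the gas phase, plus or minus 1.3 kcal/mol, the farthest that the span runs from its median; such a margin leaves the continuum model's own error aside; at 1.3 kcal/mol the margin is over half of the median's 2.5 kcal/mol: the rule says which way the barrier shifts rather than how far.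

This step's barrier by the rule is 2.3 kcal/mol plus 2.5 kcal/mol, which is 4.8 kcal/mol; the barrier computed in the conductor-like model of acetonitrile is 5.3 kcal/mol; the gap, 0.5 kcal/mol, lies inside the margin; the barrier in the gas phase, left as it is, lies 3.0 kcal/mol from the value computed in the conductor-like model of acetonitrile. Oxidised sulfur needs a larger basis than def2-SVP. B3LYP-D3(BJ)/def2-SVP puts this step's gas-phase barrier too low: on the same geometries ωB97M-V/def2-TZVP gives 12.7 kcal/mol.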